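Take nothing on trust, and begin with the drawing: `N=[C:4]=[CH2:2].C[CH2:1][NH:6]O>>[H]/N=[CH:4]\[CH3:2].C/[CH:1]=[N:6]/O`. C1 carries a methyl group, the hydrogen H1 and the nitrogen N6. N6 in turn carries a hydroxyl group and the hydrogen H6. In the other partner C4 stands between a nitrogen and the methylene end C2, with a double bond to each. As drawn, H1 goes from C1 to C4 and H6 goes from N6 to C2. C4-H1 and C2-H6 form, while C1-H1 and N6-H6 break. C1-N6 rises to a double bond and C2-C4 drops to a single bond. The reacting atoms form a ring of six atoms at the transition state.

The forecaster reasoned that the lone pair on N6 would push H1 off C1 as a hydride-like hydrogen. It reasoned that C4 would be the electrophilic site to accept it, and that C2 would take H6 as a proton. The forecaster expected C4-H1 to form ahead of C2-H6. It pictured one concerted passage through one transition state with no intermediate. The forecaster argued that the trade of a cumulated system for two ordinary double bonds should make the step strongly downhill, and that the transition state should lie roughly midway. The forecaster reasoned that polar help should keep the barrier below those of purely nonpolar cases.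

Now to the calculation, and first its terms. Unless something else is named, an energy here is an electronic energy at B3LYP-D3(BJ)/def2-SVP in the gas phase, and a barrier is counted from the complex of the two partners. Bond orders are Wiberg bond orders in the IAO basis and charges are IAO charges.

How many stages does the path have? The blind forecast that the path would run in one stage holds: the path has a single stage.

How far is H1 from C4, and H6 from C2? 2% into the stretch of the path in which the bonds change, the electronic energy at B3LYP-D3(BJ)/def2-SVP in the gas phase stands at 18.6 kcal/mol above the complex of the two partners; C4-H1 is 1.95 Å long (bond order 0.04), C2-H6 is 1.85 Å long (0.07), C1-H1 is 1.10 Å long (0.90), N6-H6 is 1.03 Å long (0.85).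

Where, then, is the saddle point? The transition state lies at 43% of the stretch of the path in which the bonds change. The blind forecast that the transition state would be central holds: judged by how far the bond changes have come, the transition state is central.

What does reaching it cost? The calculation gives a barrier of 42.6 kcal/mol in electronic energy above the complex of the two partners at B3LYP-D3(BJ)/def2-SVP in the gas phase. Beside that stands a barrier of 50.5 kcal/mol in electronic energy above the complex of the two partners at ωB97M-V/def2-TZVP//B3LYP-D3(BJ)/def2-SVP in the gas phase. The blind forecast of 24.0 kcal/mol for the barrier in electronic energy above the complex of the two partners at B3LYP-D3(BJ)/def2-SVP in the gas phase was 18.6 kcal/mol too low.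

And the sequence of the two forming bonds? The blind forecast that C4-H1 would change before C2-H6 along the path has the numbers leaning against it: they put C2-H6 ahead, though not by enough on every measure for a firm call.

Past the saddle point, how do the four bonds to H1 and H6 stand? 49% into the stretch of the path in which the bonds change, the electronic energy at B3LYP-D3(BJ)/def2-SVP in the gas phase stands at 40.1 kcal/mol above the complex of the two partners; C4-H1 is 1.42 Å long (bond order 0.44), C2-H6 is 1.25 Å long (0.62), C1-H1 is 1.32 Å long (0.48), N6-H6 is 1.43 Å long (0.31). At 49% of that stretch the path is not yet at its end: the energy there lies 59.1 kcal/mol above the minimum at the product end of the path. The step carries a -19.0 kcal/mol reaction energy in electronic energy between the minima at the two ends of the path at B3LYP-D3(BJ)/def2-SVP in the gas phase.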